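`N#C[C@@H:1]1[C:6](=O)[CH:3]=[C:8]1c1ccccc1`

Note to self: read the drawing before anything else. C1 carries the cyano group and one hydrogen. C8, its neighbour in the ring, carries the phenyl group. On the other side of C1 sits C6, the carbonyl carbon, and C3 is the ring carbon between C6 and C8, with one hydrogen of its own. Those four carbons make a four-membered ring, and the ring double bond runs between C3 and C8.

The reaction as drawn: `N#C[C@@H:1]1[C:6](=O)[CH:3]=[C:8]1c1ccccc1>>N#C/[CH:1]=[C:8](/c1ccccc1)[CH:3]=[C:6]=O`.

As drawn, from left to right, this step is an electrocyclic ring opening of a cyclobutenone to a vinylketene.

Now go through the drawing bond by bond. C6-C1 breaks, and nothing new forms. C8-C1 rises to a double bond. C3-C8 drops to a single bond. C6-C3 rises to a double bond. The oxygen stays on C6, so C6 ends up as the middle carbon of the ketene, with double bonds to C3 and to oxygen. The cyano group stays on C1 and the phenyl group stays on C8.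

What would one guess from these structures alone? The forecaster pictured a concerted pericyclic process, with the two ring ends turning in the same sense. The forecaster reasoned that no new bond was involved, so the path should pass a single saddle with no intermediate and run in one stage.

The forecaster argued that the phenyl group on C8 should ease the saddle through conjugation with the emerging C8-C1 double bond. The forecaster thought that the cyano group on C1 would also lower the barrier by interacting with the breaking bond. The four-membered ring was thought to supply a strong driving force. The forecaster concluded that the barrier should land below those of simple cyclobutenes.

The forecaster expected the product to gain extended conjugation across the cyano group, the alkene, the phenyl group and the ketene, and it reasoned that the step should release a moderate amount of energy. The forecaster concluded that the transition state should be central, with C6-C1 stretched and the turning of the ends incomplete.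

Now to the calculation. For the energies below, barriers are counted from the minimum at the reactant end of the path; unless something else is named they are given in electronic energy, in the gas phase, at B3LYP-D3(BJ)/def2-SVP. For the bonds, bond orders are Wiberg bond orders in the IAO basis.

The bond to watch along the path is C6-C1, the one that breaks. Near the reactant end, the things to look at are its length and the energy. At 5% of the stretch of the path in which the bonds change the electronic energy at B3LYP-D3(BJ)/def2-SVP in the gas phase is 8.4 kcal/mol above the minimum at the reactant end of the path, with C6-C1 at 1.68 Å (bond order 0.79).

Next question: how far along the path does C6-C1 get to the middle of its change? C6-C1 is half changed at 49% of the stretch of the path in which the bonds change.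

And where does the top of the climb lie? The transition state comes at 58% of that stretch. The height of that saddle comes out as a 21.1 kcal/mol barrier in electronic energy above the minimum at the reactant end of the path at B3LYP-D3(BJ)/def2-SVP in the gas phase. Beside it, the calculation has a 24.0 kcal/mol barrier in electronic energy above the minimum at the reactant end of the path at ωB97M-V/def2-TZVP//B3LYP-D3(BJ)/def2-SVP in the gas phase.

As for the height, the blind forecast of 27.0 kcal/mol for the barrier in electronic energy above the minimum at the reactant end of the path at B3LYP-D3(BJ)/def2-SVP in the gas phase was 5.9 kcal/mol too high. The position of the saddle is the next matter: the blind forecast that the transition state would be central does not hold: judged by how far the bond changes have come, the transition state is late. The forecast that the path would run in one stage holds: the path runs in one stage.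

Now the far side of the saddle. What is left of C6-C1 near the close of the stretch of bond change? At 97% of the stretch of the path in which the bonds change the electronic energy at B3LYP-D3(BJ)/def2-SVP in the gas phase is 13.0 kcal/mol above the minimum at the reactant end of the path, with C6-C1 at 2.52 Å (bond order 0.10). The point at 97% of that stretch is not the path's end: its energy stands 18.1 kcal/mol above the minimum at the product end of the path. The step as a whole has a reaction energy in electronic energy between the minima at the two ends of the path at B3LYP-D3(BJ)/def2-SVP in the gas phase that comes to -5.1 kcal/mol.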